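`C[CH:2]=[C:7]=O.C1CCC(C[CH:1]=[O:3])C1`

What can be read off before any number? C2 carries a methyl group and one hydrogen and is double-bonded to C7, the central carbon of the ketene, which also bears the oxygen. C1 is the aldehyde carbon, double-bonded to O3 and joined to a methylene group that leads to a cyclopentane ring. The reaction is `C[CH:2]=[C:7]=O.C1CCC(C[CH:1]=[O:3])C1>>C[C@@H:2]1[C:7](=O)[O:3][C@H:1]1CC1CCCC1`. Two bonds must form, C2-C1 and C7-O3. C2-C7 drops to a single bond, and C1-O3 drops to a single bond. The product holds a four-membered ring.

What might someone predict from these structures alone? The forecaster reasoned that the aldehyde carbonyl would be unactivated and that O3 would be only a mild nucleophile toward C7. It reasoned that the methyl on C2 would help the closure of C2-C1 and that it would also get in the way of the cyclopentylmethyl group on C1. The barrier should be that of an uncatalysed addition of a ketene to an aldehyde. The forecaster reasoned that two pi bonds would be traded for two sigma bonds and that a high-energy ketene would become an ester carbonyl. It thought that closing the four-membered ring would give part of that gain back. The forecaster concluded that the step should clearly release energy.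

Which barrier, though, and counted from where? That has to be fixed first: barriers are counted from the complex of the two partners; unless something else is named they are given in electronic energy, in the gas phase, at ωB97M-V/def2-TZVP//B3LYP-D3(BJ)/def2-SVP. The calculation arrives at a 25.8 kcal/mol barrier in electronic energy above the complex of the two partners at ωB97M-V/def2-TZVP//B3LYP-D3(BJ)/def2-SVP in the gas phase. On the height of the climb, the blind forecast of 28.0 kcal/mol for the barrier in electronic energy above the complex of the two partners at ωB97M-V/def2-TZVP//B3LYP-D3(BJ)/def2-SVP in the gas phase was 2.2 kcal/mol too high. And where does the path end? This step comes with a reaction energy in electronic energy between the minima at the two ends of the path at ωB97M-V/def2-TZVP//B3LYP-D3(BJ)/def2-SVP in the gas phase that comes to -31.6 kcal/mol. The blind forecast of -21.0 kcal/mol for the reaction energy in electronic energy between the minima at the two ends of the path at ωB97M-V/def2-TZVP//B3LYP-D3(BJ)/def2-SVP in the gas phase was 10.6 kcal/mol too high.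

Does the barrier depend on the method used? Here, on the geometries optimised at B3LYP-D3(BJ)/def2-SVP, the saddle point's and those of the minima on both sides, the barrier in electronic energy above the complex of the two partners in the gas phase comes to 23.5 kcal/mol at B3LYP-D3(BJ)/def2-SVP, 22.9 kcal/mol at B3LYP-D3(BJ)/6-31G(d), 24.6 kcal/mol at B3LYP-D3(BJ)/def2-TZVP and 25.8 kcal/mol at ωB97M-V/def2-TZVP. What does each change of level do on its own? In electronic energy in the gas phase, the change from B3LYP-D3(BJ)/def2-SVP to B3LYP-D3(BJ)/6-31G(d)//B3LYP-D3(BJ)/def2-SVP moves the barrier, counted from the complex of the two partners, by 0.6 kcal/mol, which counts as about the same. In electronic energy in the gas phase, the change from B3LYP-D3(BJ)/def2-SVP to B3LYP-D3(BJ)/def2-TZVP//B3LYP-D3(BJ)/def2-SVP raises the barrier, counted from the complex of the two partners, by 1.1 kcal/mol.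

One question remains: what does a continuum around the pair do to the climb? Going from the gas phase to a conductor-like polarizable continuum model of toluene at B3LYP-D3(BJ)/def2-SVP, in electronic energy, lowers the barrier, counted from the complex of the two partners, by 1.1 kcal/mol. Next, going from the gas phase to the SMD (solvation model based on density) continuum model of toluene at B3LYP-D3(BJ)/def2-SVP, in electronic energy, lowers the barrier, counted from the complex of the two partners, by 1.3 kcal/mol. Then, going from the gas phase to a conductor-like polarizable continuum model of acetonitrile at B3LYP-D3(BJ)/def2-SVP, in electronic energy, lowers the barrier, counted from the complex of the two partners, by 2.2 kcal/mol. Finally, going from the gas phase to the SMD (solvation model based on density) continuum model of acetonitrile at B3LYP-D3(BJ)/def2-SVP, in electronic energy, lowers the barrier, counted from the complex of the two partners, by 2.4 kcal/mol.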